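The bonds to be made in `Fc1ccc([N:9]=[N+:1]=[N-:6])cc1.CS[C:7]#[CH:3]>>CS[c:7]1[n:6][n:1][n:9](-c2ccc(F)cc2)[cH:3]1` are two, N9-C3 and N6-C7, and the drawing shows none that breaks outright. The azide `[N-:6]=[N+:1]=[N:9]c1ccc(F)cc1` carries a benzene ring with a fluorine atom para to the nitrogen chain. N9 is the nitrogen bonded to that ring, N1 is the central nitrogen with the formal positive charge, and N6 is the terminal nitrogen with the formal negative charge. The alkyne `[CH:3]#[C:7]SC` has two different ends: C7 bears the sulfur of the methylthio group, and C3 bears a hydrogen. Each end of the alkyne is thus paired with one end of the azide, C3 with N9 and C7 with N6. The step drawn here, read from left to right, is a 1,3-dipolar cycloaddition of an azide to an alkyne. In the drawing of the azide, N1-N6 is a double bond, and in the drawing of the alkyne, C3-C7 is a triple bond. The product `CS[c:7]1[cH:3][n:9](-c2ccc(F)cc2)[n:1][n:6]1` holds a five-membered ring. Going round it, one meets C7, N6, N1, N9 and C3, with the methylthio group on C7, the fluorinated ring on N9 and the hydrogen on C3.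

Throughout, by bond order is meant the Wiberg bond order in the IAO basis, by charge the IAO charge. For the account that comes next, energies are given in electronic energy at B3LYP-D3(BJ)/def2-SVP in the gas phase and a barrier is counted from the complex of the two partners, unless something else is named. The atoms to look at are N9 and C3, and with them N6 and C7. On the way up, 25% into the stretch of the path in which the bonds change, the electronic energy at B3LYP-D3(BJ)/def2-SVP in the gas phase stands at 19.2 kcal/mol above the complex of the two partners; N9-C3 is 2.21 Å long (bond order 0.23), N6-C7 is 2.31 Å long (0.21).

Where does the transition state lie? The transition state is reached at 31% of the stretch of the path in which the bonds change. How high does it stand? The calculation arrives at a barrier that comes to 19.6 kcal/mol above the complex of the two partners, in electronic energy at B3LYP-D3(BJ)/def2-SVP in the gas phase. Beside that figure stands a barrier that comes to 23.3 kcal/mol above the complex of the two partners, in electronic energy at ωB97M-V/def2-TZVP//B3LYP-D3(BJ)/def2-SVP in the gas phase. How far have the two forming bonds come at that saddle point? At the transition state the two forming bonds stand, on average, at 23% of their change in bond order; under 40% counts as early and over 60% as late, so it is early; the per cent of the stretch measures something else, the place on the way.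

Do N9-C3 and N6-C7 change together or one after the other? Along the path N9-C3 and N6-C7 change together. N9-C3 reaches half of its change at 55% of the stretch of the path in which the bonds change, and N6-C7 reaches half of its change at 57% of that stretch. Along the path the bonds change in one stage.

The pairs N9, C3 and N6, C7 are again the atoms to read at the next point of the path. There, 73% into the stretch of the path in which the bonds change, the electronic energy at B3LYP-D3(BJ)/def2-SVP in the gas phase stands at 10.3 kcal/mol below the complex of the two partners; N9-C3 is 1.70 Å long (bond order 0.86), N6-C7 is 1.72 Å long (0.89). The point at 73% of that stretch is not the path's end: its energy stands 52.8 kcal/mol above the minimum at the product end of the path. The calculation finds a reaction energy of -63.1 kcal/mol between the minima at the two ends of the path, in electronic energy at B3LYP-D3(BJ)/def2-SVP in the gas phase.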